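The bonds to be made and broken are read from the labelled reaction `COC(=O)[C:8]1=[CH:5][C@@H:2]2[C@@H](OC)[C@H](C)[C@H:3]1[O:9][C:1]2=O>>COC(=O)[C:8]1=[CH:3][C@@H](C)[C@H](OC)[CH:2]=[CH:5]1.O=[C:1]=[O:9]`: C2-C1 and C3-O9 break, and no pair of atoms that stands apart in the reactant is joined in the products.

The step drawn here, read from left to right, is a retro-Diels-Alder loss of carbon dioxide from the bicyclic adduct of a 2-pyrone and an alkene.

The reactant is a bicyclic lactone with C2 and C3 as its two bridgeheads. Three bridges of two atoms each connect them: the alkene carbons C5 and C8, a saturated pair of carbons, and the lactone unit of C1 and O9. C1 is the carbonyl carbon of that unit, attached to C2, and O9 is the ring oxygen that links C1 to C3. C8 carries the ester group, while C5, C2 and C3 carry one hydrogen each. The methoxy group stands on the saturated carbon attached to C2, and the methyl group on the saturated carbon attached to C3.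

The product side holds two molecules. One is carbon dioxide, built from C1, O9 and the carbonyl oxygen of the lactone, and in it O9-C1 rises to a double bond. The other is a cyclohexadiene, the six-membered carbocycle of the reactant with the lactone bridge gone. In this ring, C2-C5 and C8-C3 each rise to a double bond, and C5-C8 drops to a single bond. C2 and C3, stereocentres in the reactant, are alkene carbons in the diene, which has C3, C8, C5 and C2 as its four alkene carbons.

Both reaction energies are differences between the separate, relaxed molecules of the two sides, product side less reactant side; everything here is at B3LYP-D3(BJ)/def2-SVP in the gas phase, the geometries and harmonic frequencies too; the class is one in which one molecule becomes two; each species counts as an ideal gas at 1 atm, 298.15 K.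

The electronic reaction energy of this step, -0.4 kcal/mol, becomes -16.0 kcal/mol in free energy: the correction amounts to -15.6 kcal/mol.

-12.9 kcal/mol is the entropy term by itself: splitting one molecule into two trades vibration for translation and rotation; zero-point energy and thermal enthalpy make up the other -2.7 kcal/mol of the correction.

Over all 8,144 computed steps in which one molecule becomes two, whatever their class, none larger than 24 non-hydrogen atoms, around a median of -15.1 kcal/mol, four in five of the corrections lie from -17.1 kcal/mol to -13.3 kcal/mol; so a step of no known class is estimated by its electronic reaction energy less 15.1 kcal/mol, with 2.0 kcal/mol as the margin. The margin is too narrow for some kinds of splitting, though, which take off about 18 kcal/mol.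

The 384 steps counted for this class have their median correction at -15.2 kcal/mol, and four in five of the corrections lie between -15.6 kcal/mol and -14.8 kcal/mol; the step told here stands at the lower end of that range.

With the class known, take 15.2 kcal/mol off a further step's electronic reaction energy to get the one in free energy, with a margin of 0.4 kcal/mol, as far as that range reaches from the median; it is the correction's spread that the margin measures: how accurate the reaction energy is at this level is another matter.

Worked on this step, the rule by the count of molecules gives -15.5 kcal/mol; computed: -16.0 kcal/mol; 0.5 kcal/mol apart, inside the count's margin of 2.0 kcal/mol.

With the class known, -0.4 kcal/mol less 15.2 kcal/mol comes to -15.6 kcal/mol, which leaves 0.4 kcal/mol to the computed -16.0 kcal/mol, inside the class's margin of 0.4 kcal/mol; here the class's rule comes nearer.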